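Which bonds change when this ketene meets this alkyne, and what barrier goes with the step?

Look at the reaction as drawn, and at the groups on and next to the reacting atoms: `C[C:4](=[O:8])[CH:3]=[C:6]=[O:10].C[Si](C)(C)[C:7]#[CH:2]>>C[Si](C)(C)[c:7]1[o:8][c:4](C)[cH:3][c:6](=[O:10])[cH:2]1`. The step drawn here, read from left to right, is a [4+2] cycloaddition of an alpha-oxoketene with an alkyne to a 4H-pyran-4-one.

In `C[C:4](=[O:8])[CH:3]=[C:6]=[O:10]`, a methyl group sits on C4, and C4 carries the ketone oxygen O8 by a double bond. C4 is joined to C3, a carbon with one hydrogen. C3 is doubly bonded to C6, the ketene carbon, which carries O10 by a double bond. Read along the chain, this gives a stretch of four atoms: O8, C4, C3 and C6, with O8 and C6 at its two ends.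

The partner, `C[Si](C)(C)[C:7]#[CH:2]`, is a terminal alkyne. C7 bears the trimethylsilyl group, C2 bears one hydrogen, and a triple bond joins the two.

Two bonds form. O8-C7 forms between the ketone oxygen and the alkyne carbon with the silyl group on it. C6-C2 forms between the ketene carbon and the alkyne carbon with the hydrogen on it. Within the stretch of four atoms, O8-C4 drops to a single bond, C4-C3 rises to a double bond, and C3-C6 drops to a single bond. In the alkyne part, C7-C2 drops from a triple bond to a double bond.

What is new in `C[c:4]1[cH:3][c:6](=[O:10])[cH:2][c:7]([Si](C)(C)C)[o:8]1` is a six-membered ring of five carbons and one oxygen, O8. C7 now bears O8 beside its trimethylsilyl group, C2 bears C6 beside its hydrogen, and C6 carries O10 as the ketone of the ring.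

Both barriers are electronic energies in the gas phase, counted from the separated molecules, on geometries from B3LYP-D3(BJ)/def2-SVP. This step's barrier reads 18.2 kcal/mol at B3LYP/def2-SVP and 11.1 kcal/mol at B3LYP-D3(BJ)/def2-SVP, a move by -7.1 kcal/mol. In its class, 127 steps computed alike, the same change comes to -6.0 kcal/mol in the median and to between -6.9 kcal/mol and -5.2 kcal/mol in eight of ten: this step lies under the lower end of that span. The barrier at B3LYP/def2-SVP with the class's median added came within 0.9 kcal/mol of the barrier at B3LYP-D3(BJ)/def2-SVP in eight of ten or more of these steps: allow for as much on a next step of the class. This step's own sum, 12.2 kcal/mol, misses its barrier at B3LYP-D3(BJ)/def2-SVP by 1.1 kcal/mol: more than the allowance; without the median added the miss is 7.1 kcal/mol; this step is itself among the 127 steps counted. With the geometries unchanged, a better level, ωB97M-V/def2-TZVP, gives this step a barrier of 20.5 kcal/mol.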